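Which atoms make up the ring in which the bonds change? The labelled reaction carries them: `CC(=O)OC[CH2:4][S:6][S@:3](C(C)(C)C)=[O:7]>>CC(=O)OC[CH:4]=[S:6].CC(C)(C)[S:3][OH:7]`. They are five: H4, C4, S6, S3 and O7.

The step drawn here, read from left to right, is a syn elimination of a thiosulfinate over five centres, giving a thiocarbonyl compound and a sulfenic acid.

What stands on the left? One molecule, the thiosulfinate. It is a two-carbon chain with the oxygen of an acetate ester at one end and C4 at the other. C4 is bonded to S6, and S6 to S3. S3 bears O7 by a double bond and also carries a tert-butyl group. As drawn, S3 is a stereocentre.

What stands on the right? Two molecules. The thiocarbonyl compound is the acetate ester whose chain ends in C4 double-bonded to S6. The sulfenic acid has S3 bonded to O7, and O7 bonded to the former H4.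

Which bonds are new, and which are gone? H4-O7 is the one new bond. H4-C4 and S6-S3 break. C4-S6 rises to a double bond, and S3-O7 drops to a single bond.

What sits at the reacting atoms besides? S3 carries no stereo mark in the sulfenic acid. C4 bears two hydrogens on the left, and H4 is one of them. The other remains on C4 in the thiocarbonyl compound.

A reaction energy here is the product side's energy less the reactant side's, taken between the separate, relaxed molecules of the two sides; the class is one in which one molecule becomes two; geometries, harmonic frequencies and energies are all computed at B3LYP-D3(BJ)/def2-SVP in the gas phase; free energies are for ideal gases at 298.15 K, each species at 1 atm.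

This step's reaction energy is 23.1 kcal/mol in electronic energy and 7.2 kcal/mol in free energy: a correction of -15.9 kcal/mol.

-13.8 kcal/mol is the entropy term by itself: splitting one molecule into two trades vibration for translation and rotation; beside the entropy term stands -2.1 kcal/mol of zero-point energy and thermal enthalpy.

Whatever the class, over 8,144 computed steps in which one molecule becomes two, the largest with 24 non-hydrogen atoms, the median of the corrections is -15.1 kcal/mol and four in five fall between -17.1 kcal/mol and -13.3 kcal/mol; so a step of no known class is estimated by its electronic reaction energy less 15.1 kcal/mol, with 2.0 kcal/mol as the margin. The margin is too narrow for some kinds of splitting, though, which take off about 18 kcal/mol.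

In this one class 83 steps are counted: median correction -14.2 kcal/mol, four fifths of them between -15.4 kcal/mol and -13.5 kcal/mol; this step's own correction lies under that range.

The finer rule puts the reaction energy in free energy of a further step of the class at its electronic reaction energy less 14.2 kcal/mol, margin 1.2 kcal/mol, that range's farthest reach from its median; it is the correction's spread that the margin measures: how accurate the reaction energy is at this level is another matter.

Here the rule by the count of molecules yields 8.0 kcal/mol and the calculation 7.2 kcal/mol: a gap of 0.8 kcal/mol, inside that rule's margin of 2.0 kcal/mol.

Worked with the class's median, 23.1 kcal/mol less 14.2 kcal/mol comes to 8.9 kcal/mol, 1.7 kcal/mol from the computed 7.2 kcal/mol, outside the class's margin of 1.2 kcal/mol; here the coarser rule comes nearer.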